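Handed a computed barrier, I go back to the drawing before I look at any figure. The pyrone is `O=c1o[c:9](C(F)(F)F)[cH:6][cH:4][cH:5]1`. Its C9 carries the trifluoromethyl group and sits next to the ring oxygen, while C5 carries a hydrogen and sits next to the ring carbonyl carbon. The alkyne is `CS[C:8]#[CH:3]`. Its C8 carries the methylthio group and its C3 carries a hydrogen. The drawn product is `CS[C:8]1=[CH:3][C@@H:5]2C(=O)O[C@@:9]1(C(F)(F)F)[CH:6]=[CH:4]2`. As drawn, from left to right, this step is a Diels-Alder reaction of a 2-pyrone with an alkyne. Two bonds form, C5-C3 and C9-C8. The carbonyl carbon and the ring oxygen remain as a bridge between C5 and C9, and C9 ends up with four neighbours, none of them hydrogen.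

So how high is the hill for this step? And when someone quotes one figure for it, which kind of energy is that figure, and where does the count start?

Here is the convention for what comes next: barriers are counted from the separated molecules; unless something else is named they are given in electronic energy, in the gas phase, at ωB97M-V/def2-TZVP//B3LYP-D3(BJ)/def2-SVP. On that footing the step has a barrier of 22.4 kcal/mol in electronic energy above the separated molecules at ωB97M-V/def2-TZVP//B3LYP-D3(BJ)/def2-SVP in the gas phase. Next on the ladder comes a barrier of 22.8 kcal/mol in electronic energy with zero-point energy above the separated molecules at ωB97M-V/def2-TZVP//B3LYP-D3(BJ)/def2-SVP in the gas phase.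

The enthalpy of activation is the heat content of the saddle point minus that of the starting molecules, vibrational and thermal motion included. For this step the calculation has a barrier of 22.4 kcal/mol in enthalpy above the separated molecules at ωB97M-V/def2-TZVP//B3LYP-D3(BJ)/def2-SVP in the gas phase. The next rung is a barrier of 36.0 kcal/mol in free energy (harmonic, 1 atm) above the separated molecules at ωB97M-V/def2-TZVP//B3LYP-D3(BJ)/def2-SVP in the gas phase. A different handling of the low modes brings a barrier of 36.6 kcal/mol in free energy (low modes after Grimme, 1 atm) above the separated molecules at ωB97M-V/def2-TZVP//B3LYP-D3(BJ)/def2-SVP in the gas phase. Change the standard state and the step shows a barrier of 34.1 kcal/mol in free energy (harmonic, 1 M) above the separated molecules at ωB97M-V/def2-TZVP//B3LYP-D3(BJ)/def2-SVP in the gas phase, alongside a barrier of 34.7 kcal/mol in free energy (low modes after Grimme, 1 M) above the separated molecules at ωB97M-V/def2-TZVP//B3LYP-D3(BJ)/def2-SVP in the gas phase.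

Every figure so far starts from the two molecules apart. There is a second place to start counting. From there the step has a barrier of 28.0 kcal/mol in electronic energy above the complex of the two partners at ωB97M-V/def2-TZVP//B3LYP-D3(BJ)/def2-SVP in the gas phase. The matching free-energy figure is a barrier of 31.2 kcal/mol in free energy (harmonic, 1 atm) above the complex of the two partners at ωB97M-V/def2-TZVP//B3LYP-D3(BJ)/def2-SVP in the gas phase. Counted from the complex of the two partners the barrier in electronic energy at B3LYP-D3(BJ)/def2-SVP in the gas phase is 7.3 kcal/mol higher than counted from the separated molecules. One caution: in a basis of this size each partner borrows the other's basis functions once the two are close, which lowers the complex and the transition state by a few kcal/mol against the separated molecules (basis-set superposition).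

Where does the step end up? The step has a reaction energy in electronic energy between the minima at the two ends of the path at ωB97M-V/def2-TZVP//B3LYP-D3(BJ)/def2-SVP in the gas phase that comes to -35.4 kcal/mol. The path shows a reaction energy in electronic energy between the minima at the two ends of the path at B3LYP-D3(BJ)/def2-SVP in the gas phase that comes to -31.6 kcal/mol.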